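Start with nothing but the drawing: `N[C:6](=O)[C@H:1](O)[C@H:3](O)[C:5](N)=O>>O/[CH:1]=[CH:3]\O.N[C:6](=O)[C:5](N)=O`. C1 and C3 are neighbours, and each carries a hydroxyl group and a hydrogen. C6 is bonded to C1 and C5 to C3, and each of these two is the carbon of an amide group, with its oxygen and its amino group. On the right the same four carbons stand as two pairs: C1 and C3 in `O/[CH:1]=[CH:3]\O`, C5 and C6 in `N[C:6](=O)[C:5](N)=O`.

What has to happen can be read from that. C1-C6 breaks, C3-C5 breaks, C5-C6 forms, and C1-C3 rises to a double bond. The hydroxyl groups stay on their carbons, and the amide groups keep their oxygen and amino group. At the saddle point the reacting atoms form a ring of four atoms: C1, C3, C5 and C6.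

A sceptic now wants to know where the geometries come from. The saddle point and the minima on both sides were optimised at B3LYP-D3(BJ)/def2-SVP, and every other level here is a single point on those geometries. So what is open? How high is the barrier at the geometries' own level? What does each other level do to that barrier? What happens to the energy of the reaction itself?

What follows is electronic energy at B3LYP-D3(BJ)/def2-SVP in the gas phase wherever nothing else is named, with each barrier counted from the minimum at the reactant end of the path.

Take the shifts before any barrier, beginning with the level whose name stands closest to that of the geometries. Set against B3LYP-D3(BJ)/def2-SVP, B3LYP/def2-SVP//B3LYP-D3(BJ)/def2-SVP raises the barrier, counted from the minimum at the reactant end of the path, by 1.1 kcal/mol, both in electronic energy in the gas phase. The next level has a different functional and a different basis set. Set against B3LYP-D3(BJ)/def2-SVP, ωB97M-V/def2-TZVP//B3LYP-D3(BJ)/def2-SVP raises the barrier, counted from the minimum at the reactant end of the path, by 3.9 kcal/mol, both in electronic energy in the gas phase.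

What, then, are the barriers themselves? The geometries' own level has a barrier in electronic energy above the minimum at the reactant end of the path at B3LYP-D3(BJ)/def2-SVP in the gas phase that comes to 81.4 kcal/mol. Next stands a barrier in electronic energy above the minimum at the reactant end of the path at B3LYP/def2-SVP//B3LYP-D3(BJ)/def2-SVP in the gas phase that comes to 82.5 kcal/mol. The third level brings a barrier in electronic energy above the minimum at the reactant end of the path at ωB97M-V/def2-TZVP//B3LYP-D3(BJ)/def2-SVP in the gas phase that comes to 85.4 kcal/mol.

One question remains: how do the minima at the two ends of the path stand to each other? The geometries' own level has a reaction energy in electronic energy between the minima at the two ends of the path at B3LYP-D3(BJ)/def2-SVP in the gas phase that comes to 15.6 kcal/mol. Next stands a reaction energy in electronic energy between the minima at the two ends of the path at B3LYP/def2-SVP//B3LYP-D3(BJ)/def2-SVP in the gas phase that comes to 12.3 kcal/mol. The third level brings a reaction energy in electronic energy between the minima at the two ends of the path at ωB97M-V/def2-TZVP//B3LYP-D3(BJ)/def2-SVP in the gas phase that comes to 19.8 kcal/mol.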